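`C[C:9]1(C)[CH:5]=[CH:2][C:8](c2cccnc2)=[CH:4][S:3]1`

A: Start with what is drawn. The ring of the reactant has six atoms, five carbons and one sulfur. C9 carries two methyl groups and is bonded to S3, C8 carries a pyridyl group, and C5, C2 and C4 each carry one hydrogen.

B: And the change?

A: The reaction as drawn is `C[C:9]1(C)[CH:5]=[CH:2][C:8](c2cccnc2)=[CH:4][S:3]1>>C[C:9](C)=[CH:5]/[CH:2]=[C:8](/c1cccnc1)[CH:4]=[S:3]`. S3-C9 breaks; C9-C5, C2-C8 and S3-C4 each rise to a double bond, and C5-C2 and C8-C4 each drop to a single bond.

B: What do you call that?

A: The step drawn here, read from left to right, is a six-electron ring opening of a 2H-thiopyran, in which the bond from sulfur to the saturated ring carbon breaks, to an open-chain thiocarbonyl compound with a cis middle double bond.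

B: What would one expect from these structures alone?

A: The forecaster reasoned that the two methyl groups on C9 should lower the barrier a little. They should also stabilize the emerging double bond at C9. The forecaster expected the pyridyl group to stabilize both the transition state and the product. The forecaster argued that the carbon-sulfur pi bond that must develop would be weak and would raise the barrier. The open form should therefore lie uphill from the ring.

B: How high is the climb, then?

A: The setting, unless another is named: electronic energy, ωB97M-V/def2-TZVP//B3LYP-D3(BJ)/def2-SVP, the gas phase, with a barrier measured from the reactant at its lowest located minimum. The calculation finds a barrier of 31.8 kcal/mol in electronic energy above the reactant at its lowest located minimum at ωB97M-V/def2-TZVP//B3LYP-D3(BJ)/def2-SVP in the gas phase.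

B: And against the forecast?

A: On the height of that climb, the blind forecast of 29.0 kcal/mol for the barrier in electronic energy above the reactant at its lowest located minimum at ωB97M-V/def2-TZVP//B3LYP-D3(BJ)/def2-SVP in the gas phase proved 2.8 kcal/mol too low.

B: That is bare electronic energy. What comes next?

A: Zero-point energy is the vibrational energy that a molecule keeps even in its lowest vibrational state. With that term the step has a barrier of 30.2 kcal/mol in electronic energy with zero-point energy above the reactant at its lowest located minimum at ωB97M-V/def2-TZVP//B3LYP-D3(BJ)/def2-SVP in the gas phase. Enthalpy gives a barrier of 30.3 kcal/mol in enthalpy above the reactant at its lowest located minimum at ωB97M-V/def2-TZVP//B3LYP-D3(BJ)/def2-SVP in the gas phase.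

B: Free energy?

A: The harmonic treatment gives a barrier of 30.0 kcal/mol in free energy (harmonic, 1 atm) above the reactant at its lowest located minimum at ωB97M-V/def2-TZVP//B3LYP-D3(BJ)/def2-SVP in the gas phase. Switching the standard state gives a barrier of 30.0 kcal/mol in free energy (harmonic, 1 M) above the reactant at its lowest located minimum at ωB97M-V/def2-TZVP//B3LYP-D3(BJ)/def2-SVP in the gas phase.

B: And the low modes?

A: The treatment after Grimme gives a barrier of 30.0 kcal/mol in free energy (low modes after Grimme, 1 atm) above the reactant at its lowest located minimum at ωB97M-V/def2-TZVP//B3LYP-D3(BJ)/def2-SVP in the gas phase. With the switched standard state it gives a barrier of 30.0 kcal/mol in free energy (low modes after Grimme, 1 M) above the reactant at its lowest located minimum at ωB97M-V/def2-TZVP//B3LYP-D3(BJ)/def2-SVP in the gas phase.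

B: What do other levels say on the same geometries?

A: Level after level on the same structures (the saddle point and the minima on both sides, from B3LYP-D3(BJ)/def2-SVP), the barrier in electronic energy above the reactant at its lowest located minimum in the gas phase reads 23.6 kcal/mol at B3LYP-D3(BJ)/def2-SVP, 22.9 kcal/mol at B3LYP-D3(BJ)/6-31G(d), 28.6 kcal/mol at PBE0-D3(BJ)/def2-TZVP and 31.8 kcal/mol at ωB97M-V/def2-TZVP. Taking the smaller basis first, with B3LYP-D3(BJ)/def2-SVP as the reference, B3LYP-D3(BJ)/6-31G(d)//B3LYP-D3(BJ)/def2-SVP moves the barrier, counted from the reactant at its lowest located minimum, by no more than 0.7 kcal/mol, in electronic energy in the gas phase: the two values count as about the same. For the other hybrid functional, with B3LYP-D3(BJ)/def2-SVP as the reference, PBE0-D3(BJ)/def2-TZVP//B3LYP-D3(BJ)/def2-SVP gives a barrier, counted from the reactant at its lowest located minimum, that is 5.0 kcal/mol higher, in electronic energy in the gas phase.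

B: And a continuum solvent?

A: At B3LYP-D3(BJ)/def2-SVP, in electronic energy, a conductor-like polarizable continuum model of acetonitrile in place of the gas phase moves the barrier, counted from the reactant at its lowest located minimum, by 0.5 kcal/mol: the two values count as about the same. At B3LYP-D3(BJ)/def2-SVP, in electronic energy, the SMD (solvation model based on density) continuum model of acetonitrile in place of the gas phase moves the barrier, counted from the reactant at its lowest located minimum, by 0.5 kcal/mol: the two values count as about the same. At B3LYP-D3(BJ)/def2-SVP, in electronic energy, a conductor-like polarizable continuum model of toluene in place of the gas phase moves the barrier, counted from the reactant at its lowest located minimum, by 0.3 kcal/mol: the two values count as about the same. At B3LYP-D3(BJ)/def2-SVP, in electronic energy, the SMD (solvation model based on density) continuum model of toluene in place of the gas phase moves the barrier, counted from the reactant at its lowest located minimum, by 0.3 kcal/mol: the two values count as about the same.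

B: Where does the step lead?

A: The step has a reaction energy that comes to 25.4 kcal/mol in electronic energy between the minima at the two ends of the path at ωB97M-V/def2-TZVP//B3LYP-D3(BJ)/def2-SVP in the gas phase. The geometry's own level gives a reaction energy that comes to 19.5 kcal/mol in electronic energy between the minima at the two ends of the path at B3LYP-D3(BJ)/def2-SVP in the gas phase. The calculation also has a reaction energy that comes to 19.0 kcal/mol in electronic energy between the reactant and the product, each at its lowest located minimum at ωB97M-V/def2-TZVP//B3LYP-D3(BJ)/def2-SVP in the gas phase. The blind forecast of 14.0 kcal/mol for the reaction energy in electronic energy between the reactant and the product, each at its lowest located minimum at ωB97M-V/def2-TZVP//B3LYP-D3(BJ)/def2-SVP in the gas phase proved 5.0 kcal/mol too low.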